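Notes to self on the fragmentation `C=[C:4]([OH:2])[CH:6](N)[C:1](C)=O>>C=[C:4]=[CH:6]N.C[C:1](=O)[OH:2]`.

Start from the drawing of the reactant, `C=[C:4]([OH:2])[CH:6](N)[C:1](C)=O`. C6 is the hub: it bears an amino group, one hydrogen, the acetyl carbon C1 and the enol carbon C4. C1 is a ketone carbon with a methyl group on its other side. C4 carries the hydroxyl oxygen O2 and is double-bonded to a terminal methylene group. The products are the amino-substituted allene `C=[C:4]=[CH:6]N` and acetic acid, `C[C:1](=O)[OH:2]`.

Bookkeeping of the bonds. O2 keeps its hydrogen throughout; the whole hydroxyl group moves from one carbon to the other. C4-O2 breaks. C1-O2 forms. C6-C1 breaks, which sets the acetyl unit free as the acid. C6-C4 rises to a double bond, and with the methylene double bond already on C4 this makes the allene. The reacting atoms C1, O2, C4 and C6 form a ring of four atoms at the transition state.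

Questions to carry along the path. Where do the atoms stand at the reactant end of the stretch in which the bonds change, and what is the energy there? Does O2 let go of C4 while it takes hold of C1, or are these separate events? Where on the path does the transition state lie, and how high is it? What remains of the old bonds at the product end?

Conventions, so that I do not mix things up later: energies are given in electronic energy at B3LYP-D3(BJ)/def2-SVP in the gas phase, unless something else is named, and a barrier is counted from the minimum at the reactant end of the path. Also, by bond order is meant the Wiberg bond order in the IAO basis.

Reactant end. The thing to look at is the distance from O2 across to C1, set against the two bonds still drawn in the reactant. In the calculation, 1% into the stretch of the path in which the bonds change, the electronic energy at B3LYP-D3(BJ)/def2-SVP in the gas phase stands at 17.7 kcal/mol above the minimum at the reactant end of the path; C1-O2 is 2.24 Å long (bond order 0.05), C6-C1 is 1.57 Å long (0.92), C4-O2 is 1.39 Å long (0.99).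

Next, the hand-over of the hydroxyl group, which involves both bonds to O2. On this the computed path is clear: along the path C4-O2 and C1-O2 change together. The markers for the two are these: C4-O2 reaches half of its change at 55% of the stretch of the path in which the bonds change, and C1-O2 reaches half of its change at 55% of that stretch. For the carbon-carbon bond, C6-C1 reaches half of its change at 62% of that stretch.

Now the top of the path. As for its place, the transition state lies at 63% of that stretch. Reaching it costs a 75.2 kcal/mol barrier in electronic energy above the minimum at the reactant end of the path at B3LYP-D3(BJ)/def2-SVP in the gas phase. A single-point energy on the same geometry gives a 76.2 kcal/mol barrier in electronic energy above the minimum at the reactant end of the path at ωB97M-V/def2-TZVP//B3LYP-D3(BJ)/def2-SVP in the gas phase.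

Product end. What to check is whether O2 now sits on C1 at the length of an ordinary bond, and how much contact is left between the acid and the allene carbons. The optimised path shows that 98% into the stretch of the path in which the bonds change, the electronic energy at B3LYP-D3(BJ)/def2-SVP in the gas phase stands at 42.0 kcal/mol above the minimum at the reactant end of the path; C1-O2 is 1.38 Å long (bond order 1.01), C6-C1 is 2.33 Å long (0.06), C4-O2 is 2.30 Å long (0.02).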